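The forecaster saw the drawn structures and the list of bonds that change, and it saw no number of the calculation: no energy and no distance. The step runs as `CCC[C:9]1=[C:3](C)[CH2:4][O:5][C:8](=O)[CH2:1]1>>CCC[C:9]([C:3](C)=[CH2:4])=[CH2:1].O=[C:8]=[O:5]`. I read a drawing like this the way I read any ring on a reaction scheme, atom by atom. The reactant is a six-membered ring with one oxygen in it. C9 carries the propyl group, C3 carries the methyl group, and these two atoms share the ring double bond. C4 is a methylene joined to O5, O5 is joined to the carbonyl carbon C8, and C1 is a second methylene between C8 and C9. The step drawn here, read from left to right, is a retro-hetero-Diels-Alder loss of carbon dioxide from a 3,6-dihydro-2-pyranone to a diene. The products are the diene `[CH2:4]=[C:3](C)[C:9](=[CH2:1])CCC` and carbon dioxide `O=[C:8]=[O:5]`. Two bonds break, C1-C8 and C4-O5. C1-C9 and C3-C4 rise to double bonds, O5-C8 rises to a double bond in the carbon dioxide, and C9-C3 drops to a single bond. The drawing says which bonds change. It leaves open how high the climb is and how far each bond has stretched at the top.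

The forecaster reasoned that the propyl and methyl groups would give the ends C1 and C4 no real help, since they stood on the inner carbons. It reasoned that the carbon-oxygen bond beside the carbonyl would be the weak point. The forecaster argued that this weak bond and the stability of carbon dioxide should make the barrier a lower one than an all-hydrocarbon ring would need. The forecaster reasoned that the stability of carbon dioxide and the need to cut two bonds would pull in opposite directions, and it expected a transition state roughly midway. It expected C1-C8 to be stretched further than C4-O5 at that point.

Now the computed structure, one bond at a time. The calculation locates a transition state with a single imaginary frequency of 463i cm-1. The carbon-carbon bond in the ring goes from C1-C8 at 1.52 Å at the reactant end of the path to C1-C8 at 1.73 Å at the transition state. The forecast of 2.25 Å for C1-C8 was 0.52 Å too long. The carbon-oxygen bond opens from C4-O5 at 1.43 Å at the reactant end of the path to C4-O5 at 2.23 Å at the transition state. The forecast of 2.05 Å for C4-O5 was 0.18 Å too short.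

Next comes the energy, and that needs its footing: unless something else is named, an energy here is a free energy (low modes after Grimme, 1 atm) at ωB97M-V/def2-TZVP on geometries from B3LYP-D3(BJ)/def2-SVP in the gas phase, and a barrier is counted from the reactant at its lowest located minimum. Setting the two sides of the step against each other yields a -10.8 kcal/mol reaction energy in free energy (low modes after Grimme, 1 atm) between the separate, relaxed molecules of the two sides at ωB97M-V/def2-TZVP//B3LYP-D3(BJ)/def2-SVP in the gas phase. The climb to the transition state comes out as a 41.8 kcal/mol barrier in free energy (low modes after Grimme, 1 atm) above the reactant at its lowest located minimum at ωB97M-V/def2-TZVP//B3LYP-D3(BJ)/def2-SVP in the gas phase. The blind forecast of 36.0 kcal/mol for the barrier in free energy (low modes after Grimme, 1 atm) above the reactant at its lowest located minimum at ωB97M-V/def2-TZVP//B3LYP-D3(BJ)/def2-SVP in the gas phase was 5.8 kcal/mol too low.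

Lengths tell me where the atoms sit, but I also want to know how much bonding is left at the top of the climb. The charges are IAO charges and the bond orders are of Wiberg's kind, in the IAO basis, at B3LYP-D3(BJ)/def2-SVP. The structure has C1-C8 with a bond order of 0.66 at the transition state and C4-O5 with a bond order of 0.26. The rest of the ring has C1-C9 with a bond order of 1.25, C3-C4 with a bond order of 1.51 and O5-C8 with a bond order of 1.51. The old ring double bond appears as C9-C3 with a bond order of 1.34.

The charges come next, each set beside its value in the reactant. At the oxygen end the charge goes from O5 with a charge of -0.33 e at the reactant end of the path to O5 with a charge of -0.45 e at the transition state. The methylene carbon on the other side of that bond moves from C4 with a charge of -0.05 e at the reactant end of the path to C4 with a charge of -0.11 e at the transition state.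

What remains is the shape of the path. The path has a single stage. C1-C8 stands at 32% of its change in bond order at the transition state, and C4-O5 stands at 72% of its change in bond order. The calculation also assigns this structure a synchronicity of 0.62 at the transition state. On average the two breaking bonds stand at 52% of their change in bond order at the transition state. The blind forecast that the transition state would be central holds: the transition state is central.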